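At the reactant end of the path stands an open chain, and the step as a whole is written `C/[N:6]=[C:8](\C1OCCO1)[N-:4][N+:9]#[C:1]c1ccccc1>>C[n:6]1[c:8](C2OCCO2)[n:4][n:9][c:1]1-c1ccccc1`. As drawn, from left to right, this step is a ring closure of an N-imidoyl nitrile imine to a 4H-1,2,4-triazole. Reading the reactant from the left, a methyl group sits on N6, and N6 is joined to C8 by a double bond. C8 carries a saturated ring and is also bonded to N4, which bears the formal negative charge. N4 is bonded to N9, which bears the formal positive charge, and N9 is joined to C1 by a triple bond. C1 carries the phenyl group. The saturated ring is five-membered and holds two oxygen atoms. The two formal charges cancel, so the molecule is neutral overall.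

The chain thus runs N6, C8, N4, N9, C1, and its two ends are the atoms that meet. The drawing marks one new bond, C1-N6, which closes the ring, and it marks no bond as broken. No atom is gained or lost, so the two ends of the step are isomers. The product is `C[n:6]1[c:1](-c2ccccc2)[n:9][n:4][c:8]1C1OCCO1`. Its new ring has five atoms, three of them nitrogen and two of them carbon, and it bears no formal charges. N6 keeps the methyl group, C1 keeps the phenyl group, and C8 keeps the saturated ring. In the reactant, C8-N6 is drawn double, N4-C8 single and C1-N9 triple, and these bonds of the chain lie in the new ring as well.

Tracking C1-N6 along the path takes energies and bond orders. What follows is electronic energy at B3LYP-D3(BJ)/def2-SVP in the gas phase, with each barrier counted from the minimum at the reactant end of the path, wherever nothing else is named. Bond orders are Wiberg bond orders in the IAO basis. The path runs in one stage.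

Where does the transition state lie? The transition state comes at 15% of the stretch of the path in which the bonds change. The atoms to look at are C1 and N6. 15% of the way along the stretch of the path in which the bonds change, the electronic energy at B3LYP-D3(BJ)/def2-SVP in the gas phase lies 4.0 kcal/mol above the minimum at the reactant end of the path; C1-N6 measures 2.51 Å (bond order 0.17).

How high is the barrier to this ring closure? The calculation gives a barrier of 4.0 kcal/mol at B3LYP-D3(BJ)/def2-SVP in the gas phase, in electronic energy, above the minimum at the reactant end of the path, beside a barrier of 3.4 kcal/mol at ωB97M-V/def2-TZVP//B3LYP-D3(BJ)/def2-SVP in the gas phase, in electronic energy, above the minimum at the reactant end of the path.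

How far has the forming bond come at the transition state? At the transition state the forming bond stands at 11% of its change in bond order; under 40% counts as early and over 60% as late, so it is early; the per cent of the stretch measures something else, the place on the way.

At what place on the path does the new bond reach the midpoint of its change? C1-N6 has made half of its change by 57% of the stretch of the path in which the bonds change.

Then C1-N6 is again the bond to look at, with C1 and N6 now in the ring. 99% of the way along the stretch of the path in which the bonds change, the electronic energy at B3LYP-D3(BJ)/def2-SVP in the gas phase lies 39.1 kcal/mol below the minimum at the reactant end of the path; C1-N6 measures 1.48 Å (bond order 1.13). At 99% of that stretch the path is not yet at its end: the energy there lies 17.0 kcal/mol above the minimum at the product end of the path. The step has a -56.1 kcal/mol reaction energy at B3LYP-D3(BJ)/def2-SVP in the gas phase, in electronic energy, between the minima at the two ends of the path. B3LYP-D3(BJ)/def2-SVP puts this step's reaction energy too high: on the same geometries ωB97M-V/def2-TZVP gives -64.2 kcal/mol.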